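Student: In `FC(F)(F)[C:5](=[NH:2])[O:6][CH2:4]/[CH:7]=[CH:9]\c1ccc(Br)cc1>>FC(F)(F)[C:5]([NH:2][C@@H:9](c1ccc(Br)cc1)[CH:7]=[CH2:4])=[O:6]`, which bonds have to be made and broken, and what does each molecule look like?

Tutor: N2-C9 forms and O6-C4 breaks. The step drawn here, read from left to right, is a [3,3]-sigmatropic rearrangement of an allylic imidate to an amide (the Overman type). Let us take the left side of the drawing. It shows the imidate, with C5 at its centre. C5 carries the trifluoromethyl group, a double bond to N2 and a single bond to O6. N2 bears one hydrogen. O6 links C5 to C4, a methylene carbon, and C4 is bonded to C7. C7 and C9 share a double bond, and each of them bears one hydrogen. C9 also carries a benzene ring with a bromine para to the point of attachment. C4 and that ring are drawn cis across the double bond between C7 and C9.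

The right side shows the amide. C5-O6 rises to a double bond and N2-C5 drops to a single bond, giving a carbonyl group at C5. N2 links C5 to C9 and bears one hydrogen. C4-C7 rises to a double bond and C7-C9 drops to a single bond, with C4 as a methylene end. C9 is a stereocentre, drawn with one defined configuration. Its four partners are N2, C7, the bromine-bearing ring and one hydrogen.

The energies are electronic, in the gas phase; one set of geometries, optimised at B3LYP-D3(BJ)/def2-SVP, serves both levels; a reaction energy is the difference between the reactant and the product, each at its lowest located minimum. At B3LYP-D3(BJ)/def2-SVP this step's reaction energy is -15.7 kcal/mol; at B3LYP-D3(BJ)/def2-TZVP it is -14.8 kcal/mol; that is a shift of +0.9 kcal/mol. Over 279 counted steps of this class, shifts run from +0.6 kcal/mol to +2.5 kcal/mol in eight cases of ten, with a median of +1.6 kcal/mol; among those counted, this step lies inside that span. For a further step in this class, the reaction energy at B3LYP-D3(BJ)/def2-TZVP is estimated as the one at B3LYP-D3(BJ)/def2-SVP plus 1.6 kcal/mol; 1.0 kcal/mol is the margin (how far that span reaches from its median); the margin is on the shift between the two levels alone, not on how accurate either level is. For this step the rule yields -15.7 kcal/mol plus 1.6 kcal/mol, that is -14.1 kcal/mol; the calculation at B3LYP-D3(BJ)/def2-TZVP has -14.8 kcal/mol; the difference, 0.7 kcal/mol, is inside the margin.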